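Bonds to track in `O=[C:7]1[O:1][CH2:2][C@H:8]1OC(F)(F)F>>O=[C:7]=[O:1].FC(F)(F)O[CH:8]=[CH2:2]`: C8-C7 and C2-O1 break, C8-C2 rises to a double bond, and O1-C7 rises to a double bond. The step drawn here, read from left to right, is a loss of carbon dioxide from a beta-lactone ([2+2] cycloreversion to an alkene). The reactant `O=[C:7]1[O:1][CH2:2][C@H:8]1OC(F)(F)F` is a single molecule, a beta-lactone built on a four-membered ring of C7, O1, C2 and C8. C7 is the carbonyl carbon: it carries an exocyclic oxygen through a double bond, and its two ring bonds run to O1 and C8. O1 is the ring oxygen, bonded to C7 on one side and C2 on the other. C2 is a methylene carbon with two hydrogens, bonded to O1 and C8. C8 is the substituted ring carbon. It bears one hydrogen and a trifluoromethoxy group, whose oxygen links C8 to a carbon with three fluorines, and it is the one stereocentre as drawn. Every atom on both sides is drawn with no formal charge. The exocyclic oxygen and the trifluoromethoxy group keep their bonds as drawn. The right side holds two molecules. `O=[C:7]=[O:1]` is carbon dioxide: C7 now bears two double bonds to oxygen, one of them to O1, and has no bond to carbon. `[CH2:2]=[CH:8]OC(F)(F)F` is trifluoromethyl vinyl ether, and what is new in it is the double bond C8-C2, with C2 as a methylene end and C8 bearing its hydrogen and the trifluoromethoxy group. The ring is gone, and with it the stereocentre at C8. On geometries from B3LYP-D3(BJ)/def2-SVP throughout: electronic energies in the gas phase, with barriers from the reactant at its lowest located minimum. This step's barrier reads 44.4 kcal/mol at B3LYP/def2-SVP and 43.1 kcal/mol at B3LYP-D3(BJ)/def2-SVP, a move by -1.3 kcal/mol. The 166 steps of its class computed alike show -0.8 kcal/mol in the median for that change, eight of ten between -1.3 kcal/mol and -0.5 kcal/mol: this step lies at the lower edge of that span. In eight of ten or more of these steps the class's median, added to the barrier at B3LYP/def2-SVP, gave the barrier at B3LYP-D3(BJ)/def2-SVP to within 0.5 kcal/mol: on a next step of the class computed alike allow for that much. For this step the sum is 43.6 kcal/mol and the barrier at B3LYP-D3(BJ)/def2-SVP 43.1 kcal/mol: 0.5 kcal/mol apart, within the allowance.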